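A: On first sight of the ring the forecaster thought that the ester carbon should be a good migrating group.

B: Which ring? Put it on the table.

A: This one: `CO[C:2](=O)[C@:9]1(C)[CH:4]=[CH:7][C:6](C)=[CH:5]1>>CO[C:2](=O)[C@@H:5]1[C:9](C)=[CH:4][CH:7]=[C:6]1C`.

B: What can be read off the drawing?

A: The ring has five carbons. On the left C9 carries the ester group and a methyl group, C6 carries the other methyl group, and C5 carries one hydrogen. On the right the ester carbon C2 stands on C5, and C9 is a double-bonded ring carbon with its methyl group. So C2-C9 breaks and C2-C5 forms. In the ring, C9-C4 and C6-C7 rise to double bonds, while C5-C6 and C7-C4 drop to single bonds.

B: Then name the step.

A: The step drawn here, read from left to right, is a [1,5]-sigmatropic shift of an acyl group around a cyclopentadiene ring.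

B: What came next in the forecast?

A: The forecaster reasoned that the carbonyl pi system could interact with the diene pi system at the transition state. That interaction would ease the barrier.

B: And the two ends of the shift?

A: The methyl group on C9 should slightly weaken the bond to the ester. The hydrogen on C5 would offer the arriving ester little resistance. The forecaster reasoned that both methyl groups on double-bonded carbons would give a better conjugated diene in the product.

B: What shape of transition state would come from that?

A: The forecaster judged that the transition state would be central. C2-C9 should be the shorter partial bond, and C2-C5 should be the longer one. It guessed one length for each and one figure for the barrier.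

B: Now the calculation. Start with the bond that goes.

A: The calculation has C2-C9 at 1.54 Å at the reactant end of the path. The saddle point has C2-C9 at 1.82 Å at the transition state. The forecast of 2.10 Å for C2-C9 was 0.28 Å too long.

B: And the bond that comes?

A: The optimised product end has C2-C5 at 1.52 Å at the product end of the path. The saddle point has C2-C5 at 1.82 Å at the transition state. The forecast of 2.25 Å for C2-C5 was 0.43 Å too long.

B: How far along is each?

A: The bond orders are of Wiberg's kind, in the IAO basis and the charges are IAO charges. The saddle point carries a C2-C5 bond order of 0.47 at the transition state and a C2-C9 bond order of 0.48. C2-C5 has covered 49% of the way to its product bond order. C2-C9 has covered 48% of the way to its product bond order. On average the two forming and breaking bonds stand at 49% of their change in bond order. The blind forecast that the transition state would be central holds: the saddle point is central.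

B: Do the two bonds keep pace along the path?

A: Along the path C2-C5 and C2-C9 change together, and along the path the bonds change in one stage. The computed structure gives a synchronicity of 0.99 at the transition state.

B: What about the ring bonds?

A: The saddle point has a C9-C4 bond order of 1.29 at the transition state and a C6-C7 bond order of 1.39. Beside them stand a C5-C6 bond order of 1.32 and a C7-C4 bond order of 1.47.

B: Does the migrating carbon change its charge?

A: C2 carries 0.51 e on C2 at the reactant end of the path and 0.51 e on C2 at the transition state.

B: That leaves the climb. How high is it?

A: Unless something else is named, an energy here is an electronic energy at B3LYP-D3(BJ)/def2-SVP in the gas phase and a barrier is counted from the reactant at its lowest located minimum. One comparison is a 28.2 kcal/mol barrier above the reactant at its lowest located minimum, in electronic energy at B3LYP/6-31G(d)//B3LYP-D3(BJ)/def2-SVP in the gas phase. A second is a 28.4 kcal/mol barrier above the reactant at its lowest located minimum, in electronic energy at M06-2X/6-31G(d)//B3LYP-D3(BJ)/def2-SVP in the gas phase. A third is a 29.2 kcal/mol barrier above the reactant at its lowest located minimum, in electronic energy at ωB97X-D/def2-SVP//B3LYP-D3(BJ)/def2-SVP in the gas phase.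

B: Does a continuum medium move it?

A: At B3LYP-D3(BJ)/def2-SVP, in electronic energy, the SMD (solvation model based on density) continuum model of toluene in place of the gas phase moves the barrier, counted from the reactant at its lowest located minimum, by 0.1 kcal/mol: the two values count as about the same. At B3LYP-D3(BJ)/def2-SVP, in electronic energy, the SMD (solvation model based on density) continuum model of acetonitrile in place of the gas phase moves the barrier, counted from the reactant at its lowest located minimum, by 0.4 kcal/mol: the two values count as about the same.

B: And the main value?

A: The calculation arrives at a 28.3 kcal/mol barrier above the reactant at its lowest located minimum, in electronic energy at B3LYP-D3(BJ)/def2-SVP in the gas phase. The blind forecast of 26.0 kcal/mol for the barrier in electronic energy above the reactant at its lowest located minimum at B3LYP-D3(BJ)/def2-SVP in the gas phase was 2.3 kcal/mol too low.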